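The question is by how much the barrier of this step differs between two calculations on one set of geometries, where that difference stands among the steps of its class, and what to allow for on a next step of the class. In `CC/[CH:6]=[N+:5](/C)[O-:2].N#C[C:1](C#N)=[CH2:7]>>CC[C@@H:6]1[N:5](C)[O:2][CH2:7][C:1]1(C#N)C#N`, C6 carries an ethyl group and one hydrogen and is double-bonded to N5; N5 carries a methyl group and the formal positive charge, and O2, singly bonded to N5, carries the formal negative charge. As drawn, from left to right, this step is a 1,3-dipolar cycloaddition of a nitrone to an alkene.

The nitrone `CC/[CH:6]=[N+:5](/C)[O-:2]` supplies the three-atom unit C6, N5, O2, with C6 and O2 as its two ends. The alkene `N#C[C:1](C#N)=[CH2:7]` supplies C1 and C7, joined by a double bond. C1 carries two cyano groups, and C7 is a methylene end with two hydrogens. Two bonds form: C6-C1 joins the ethyl-bearing end of the nitrone to the carbon with the cyano groups, and O2-C7 joins the oxygen to the methylene end. C6-N5 drops to a single bond, and C1-C7 drops to a single bond. The nitrogen-oxygen bond stays single as drawn, and the ethyl, methyl and cyano groups stay on their atoms. The product holds a new five-membered ring of C6, N5, O2, C7 and C1. In it N5 and O2 are neutral, and N5 has three single bonds, to C6, O2 and its methyl group. C6 is a stereocentre, drawn with one configuration, and C1 is a quaternary carbon.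

Counted from the complex of the two partners: electronic energies, gas phase, geometries from B3LYP-D3(BJ)/def2-SVP throughout. The barriers here count from the complex to which the two molecules first bind: at B3LYP-D3(BJ)/def2-SVP it lies 12.9 kcal/mol below them, and from them the barrier would read -4.4 kcal/mol, a negative number. The depth of the complex is no sharp number here: in a double-zeta basis close partners borrow each other's basis functions, and that lowers both the complex and the transition state by a few kcal/mol against the separated molecules. This step's barrier reads 8.5 kcal/mol at B3LYP-D3(BJ)/def2-SVP and 8.6 kcal/mol at ωB97M-V/def2-TZVP, a move by +0.1 kcal/mol. Of its class 386 steps are computed alike: for them that move has a median of +2.8 kcal/mol, and eight of ten lie between +1.4 kcal/mol and +4.1 kcal/mol: this step lies under the lower end of that span. The barrier at B3LYP-D3(BJ)/def2-SVP with the class's median added came within 1.4 kcal/mol of the barrier at ωB97M-V/def2-TZVP in eight of ten or more of these steps: allow for as much on a next step of the class. On this step itself 8.5 kcal/mol with the median added gives 11.3 kcal/mol, 2.7 kcal/mol from the 8.6 kcal/mol at ωB97M-V/def2-TZVP: outside that allowance; taken as it is, the barrier at B3LYP-D3(BJ)/def2-SVP misses that at ωB97M-V/def2-TZVP by 0.1 kcal/mol; this step is one of the 386 steps counted.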